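What could the forecaster see? It had the reaction as drawn, `N#CC[N:5]=[N+:9]=[N-:7].C[C:8]#[C:3]c1ccc(F)cc1>>C[c:8]1[n:5](CC#N)[n:9][n:7][c:3]1-c1ccc(F)cc1`. It was also handed the bonds that change, the level and the medium, and every computed number stayed hidden from it.

As drawn, from left to right, this step is a 1,3-dipolar cycloaddition of an azide to an alkyne.

Partner A is `N#CC[N:5]=[N+:9]=[N-:7]`, which bears N5, N7 and N9, and partner B is `C[C:8]#[C:3]c1ccc(F)cc1`, which bears C3 and C8.

What does the drawing settle by itself? In partner A a chain of three nitrogens runs N5, N9, N7, and N5 carries a cyanomethyl group. In partner B a triple bond joins C8, which carries a methyl group, to C3, which carries a fluorophenyl ring. The product is a five-membered ring of three nitrogens and two carbons. N5-C8 forms and N7-C3 forms, so the methyl-bearing carbon ends up bonded to N5 and the aryl-bearing carbon to N7. The drawing leaves three things open: the height of the climb, the length of those two bonds at the saddle point, and the place of the saddle point along the path.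

On the height, the forecaster reasoned that neither the fluorophenyl group nor the methyl group would be strongly activating. It concluded that the internal alkyne and the aryl conjugation would push the barrier slightly above a bare case. On the lengths, the forecaster mistook N7 for the more nucleophilic end, which in an azide is the substituted nitrogen, here N5. It reasoned that C3 could stabilise charge as that charge built up. It expected N7-C3 to be somewhat shorter at the transition state than N5-C8. Both bonds should still be long and the alkyne should be only partly bent; the forecaster concluded that the transition state would be central.

Before any energy enters, the geometry has to be pinned down, and a sceptic asks whether a true saddle point joins the two sides at all. The calculation finds a single imaginary frequency of 379i cm-1 at the structure between them, and along the path the bonds change in one stage.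

Now the distance from N5 to C8. The optimised structure has an N5-C8 distance of 2.24 Å at the transition state. The forecast of 2.30 Å for N5-C8 proved 0.06 Å too long, which counts as a hit.

What of the second contact? Here the same structure has an N7-C3 distance of 2.20 Å. The forecast of 2.15 Å for N7-C3 proved 0.05 Å too short, which counts as a hit.

A distance needs a yardstick. In the ring itself the path ends with an N5-C8 distance of 1.37 Å at the product end of the path and an N7-C3 distance of 1.37 Å.

What does the imaginary mode do with these two contacts? Of the stretching of the two forming bonds in the imaginary mode, N5-C8 makes up 39%. Of the stretching of the two forming bonds in the imaginary mode, N7-C3 makes up 61%.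

The next question needs a gauge of bonding, and here bond orders are Wiberg bond orders in the IAO basis, at B3LYP-D3(BJ)/def2-SVP. How far have the new bonds come? The computed structure has N5-C8 with a bond order of 0.25 at the transition state and N7-C3 with a bond order of 0.28. Inside the partners the same structure has N9-N7 with a bond order of 2.15 and C8-C3 with a bond order of 2.42. Put as progress, the two forming bonds have made 21% of their change in bond order on average. The pair shows a synchronicity of 0.96 at the transition state, and N7-C3 and N5-C8 are about equally far along at the transition state.

Where along the path does that leave the saddle point? The blind forecast that the transition state would be central does not hold: the saddle point is early.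

What does it cost to reach that structure? Energies have to be defined before they can be compared. Unless the sentence names something else, read every energy as electronic energy at ωB97M-V/def2-TZVP on geometries from B3LYP-D3(BJ)/def2-SVP in the gas phase and every barrier as measured from the separated molecules. Deforming the partners has a price: the electronic distortion energy of partner B at B3LYP-D3(BJ)/def2-SVP in the gas phase, 10.7 kcal/mol, is smaller than that of partner A, 18.4 kcal/mol. Against that stands an electronic interaction energy of -14.0 kcal/mol between the two distorted partners at the transition state at B3LYP-D3(BJ)/def2-SVP in the gas phase.

Which pair of frontier orbitals lies closest? The gap from the HOMO of partner B to the LUMO of partner A at B3LYP-D3(BJ)/def2-SVP, 4.6 eV, is smaller than the gap from the HOMO of partner A to the LUMO of partner B at B3LYP-D3(BJ)/def2-SVP, 7.0 eV.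

How much does the whole step release once the ring stands? The balance of the two sides is a reaction energy that comes to -73.1 kcal/mol in electronic energy between the separate, relaxed molecules of the two sides at ωB97M-V/def2-TZVP//B3LYP-D3(BJ)/def2-SVP in the gas phase.

Does a surrounding medium move the climb? At B3LYP-D3(BJ)/def2-SVP, in electronic energy, a conductor-like polarizable continuum model of acetonitrile in place of the gas phase raises the barrier, counted from the separated molecules, by 1.6 kcal/mol. Alongside that, at B3LYP-D3(BJ)/def2-SVP, in electronic energy, the SMD (solvation model based on density) continuum model of acetonitrile in place of the gas phase moves the barrier, counted from the separated molecules, by 0.8 kcal/mol: the two values count as about the same.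

That leaves the height of the climb in the gas phase, the question the sceptic has kept for the end. One set of structures, the saddle point and the minima on both sides as optimised at B3LYP-D3(BJ)/def2-SVP, gives a barrier in electronic energy above the separated molecules in the gas phase of 15.0 kcal/mol at B3LYP-D3(BJ)/def2-SVP, 23.8 kcal/mol at M06-2X/def2-TZVP, 19.3 kcal/mol at ωB97X-D/def2-SVP, 23.2 kcal/mol at ωB97X-D/def2-TZVP and 20.7 kcal/mol at ωB97M-V/def2-TZVP. The blind forecast of 25.0 kcal/mol for the barrier in electronic energy above the separated molecules at ωB97M-V/def2-TZVP//B3LYP-D3(BJ)/def2-SVP in the gas phase proved 4.3 kcal/mol too high.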